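How high is the barrier of this step, when one saddle point can be quoted as so many different numbers?

That is a good question, and the patient answer starts with the drawing: `C[S:1]Cc1cccc(Cl)c1.COC(=O)[CH2:9][Br:6]>>COC(=O)[CH2:9][S@+:1](C)Cc1cccc(Cl)c1.[Br-:6]`. S1 carries a methyl group and a benzyl group, and the ring of that benzyl group has a chlorine in the meta position. C9 is a methylene carbon, joined on one side to the ester group and on the other to Br6. Both molecules on the left are neutral. On the right, S1 bears three carbon groups and a positive charge, and bromide stands apart as an anion. S1-C9 forms and C9-Br6 breaks.

As drawn, from left to right, this step is a bimolecular alkylation of a sulfide by an alkyl halide to a sulfonium salt.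

From the structures one would expect attack at C9 to be easy, with bromide as a good leaving group. The forecaster reasoned that the neighbouring ester group would ease the transition state. The sulfur should be only moderately nucleophilic, and the meta chlorine should weaken its lone pair a little. The forecaster judged that the polar medium would stabilise the charge developing on the way up. The forecaster concluded that the barrier would be typical of a neutral sulfide meeting an activated primary bromide. For the reaction energy the forecaster expected a mildly favourable step. The carbon-sulfur bond gained should be weaker than the carbon-bromine bond lost, and the gain should come mainly from solvation of the ions.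

Energies are given in electronic energy at ωB97M-V/def2-TZVP//B3LYP-D3(BJ)/ma-def2-SVP (with p functions on hydrogen) in a conductor-like polarizable continuum model of acetonitrile, unless something else is named, and a barrier is counted from the separated molecules; the geometries were optimised in that medium too.

Our starting number is a barrier in electronic energy above the separated molecules at ωB97M-V/def2-TZVP//B3LYP-D3(BJ)/ma-def2-SVP (with p functions on hydrogen) in a conductor-like polarizable continuum model of acetonitrile that comes to 15.2 kcal/mol. The blind forecast of 19.0 kcal/mol for the barrier in electronic energy above the separated molecules at ωB97M-V/def2-TZVP//B3LYP-D3(BJ)/ma-def2-SVP (with p functions on hydrogen) in a conductor-like polarizable continuum model of acetonitrile was 3.8 kcal/mol too high.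

Now we walk through the kinds of energy, one at a time. Adding zero-point energy gives a barrier in electronic energy with zero-point energy above the separated molecules at ωB97M-V/def2-TZVP//B3LYP-D3(BJ)/ma-def2-SVP (with p functions on hydrogen) in a conductor-like polarizable continuum model of acetonitrile that comes to 15.9 kcal/mol. Enthalpy comes next, with a barrier in enthalpy above the separated molecules at ωB97M-V/def2-TZVP//B3LYP-D3(BJ)/ma-def2-SVP (with p functions on hydrogen) in a conductor-like polarizable continuum model of acetonitrile that comes to 16.0 kcal/mol. Then comes free energy, and here going from electronic energy to free energy (harmonic, 1 atm) at B3LYP-D3(BJ)/ma-def2-SVP (with p functions on hydrogen) in a conductor-like polarizable continuum model of acetonitrile raises the barrier, counted from the separated molecules, by 13.5 kcal/mol. On that scale the calculation arrives at a barrier in free energy (harmonic, 1 atm) above the separated molecules at ωB97M-V/def2-TZVP//B3LYP-D3(BJ)/ma-def2-SVP (with p functions on hydrogen) in a conductor-like polarizable continuum model of acetonitrile that comes to 28.7 kcal/mol.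

The soft vibrations can be handled another way. The treatment of low modes after Grimme places each vibration's entropy between that of a harmonic oscillator and that of a free rotor, closer to the rotor the softer the vibration, while zero-point energy and enthalpy stay harmonic. With that treatment one has a barrier in free energy (low modes after Grimme, 1 atm) above the separated molecules at ωB97M-V/def2-TZVP//B3LYP-D3(BJ)/ma-def2-SVP (with p functions on hydrogen) in a conductor-like polarizable continuum model of acetonitrile that comes to 29.9 kcal/mol.

The standard state comes last among the kinds. Harmonic vibrations with the other standard state give a barrier in free energy (harmonic, 1 M) above the separated molecules at ωB97M-V/def2-TZVP//B3LYP-D3(BJ)/ma-def2-SVP (with p functions on hydrogen) in a conductor-like polarizable continuum model of acetonitrile that comes to 26.8 kcal/mol. The low-mode treatment with that standard state leads to a barrier in free energy (low modes after Grimme, 1 M) above the separated molecules at ωB97M-V/def2-TZVP//B3LYP-D3(BJ)/ma-def2-SVP (with p functions on hydrogen) in a conductor-like polarizable continuum model of acetonitrile that comes to 28.0 kcal/mol.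

Now keep the geometries and change the method. The barrier in electronic energy above the separated molecules in a conductor-like polarizable continuum model of acetonitrile, always with the saddle point and the minima on both sides as optimised at B3LYP-D3(BJ)/ma-def2-SVP (with p functions on hydrogen), comes to 6.7 kcal/mol at B3LYP-D3(BJ)/ma-def2-SVP (with p functions on hydrogen), 10.4 kcal/mol at PBE0-D3(BJ)/def2-TZVP, 16.1 kcal/mol at ωB97X-D/def2-TZVP and 15.2 kcal/mol at ωB97M-V/def2-TZVP.

The medium is the last thing to vary, still on those geometries. Going from the gas phase to a conductor-like polarizable continuum model of acetonitrile at B3LYP-D3(BJ)/ma-def2-SVP (with p functions on hydrogen), both on the geometries optimised in a conductor-like polarizable continuum model of acetonitrile, in electronic energy, lowers the barrier, counted from the separated molecules, by 6.5 kcal/mol. Two further continua complete the comparison. Next, going from the gas phase to a conductor-like polarizable continuum model of dichloromethane at B3LYP-D3(BJ)/ma-def2-SVP (with p functions on hydrogen), both on the geometries optimised in a conductor-like polarizable continuum model of acetonitrile, in electronic energy, lowers the barrier, counted from the separated molecules, by 5.5 kcal/mol. Finally, going from the gas phase to a conductor-like polarizable continuum model of water at B3LYP-D3(BJ)/ma-def2-SVP (with p functions on hydrogen), both on the geometries optimised in a conductor-like polarizable continuum model of acetonitrile, in electronic energy, lowers the barrier, counted from the separated molecules, by 6.7 kcal/mol.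

Where does the step lead? The path closes on a reaction energy in electronic energy between the minima at the two ends of the path at ωB97M-V/def2-TZVP//B3LYP-D3(BJ)/ma-def2-SVP (with p functions on hydrogen) in a conductor-like polarizable continuum model of acetonitrile that comes to -6.3 kcal/mol. The same minima show a reaction energy in electronic energy between the minima at the two ends of the path at B3LYP-D3(BJ)/ma-def2-SVP (with p functions on hydrogen) in a conductor-like polarizable continuum model of acetonitrile that comes to -6.5 kcal/mol. The separated species yield a reaction energy in electronic energy between the separate, relaxed molecules of the two sides at ωB97M-V/def2-TZVP//B3LYP-D3(BJ)/ma-def2-SVP (with p functions on hydrogen) in a conductor-like polarizable continuum model of acetonitrile that comes to -6.1 kcal/mol. The blind forecast of -4.0 kcal/mol for the reaction energy in electronic energy between the separate, relaxed molecules of the two sides at ωB97M-V/def2-TZVP//B3LYP-D3(BJ)/ma-def2-SVP (with p functions on hydrogen) in a conductor-like polarizable continuum model of acetonitrile was 2.1 kcal/mol too high.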